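Read as drawn, `O=[C:5]=[CH2:2].CC(C(C)C)=[C:8]=[O:3]>>C/C(C(C)C)=[C:8]1/[CH2:2][C:5](=O)[O:3]1` places two ketenes side by side, and the groups at their reacting atoms differ. As drawn, from left to right, this step is a [2+2] cycloaddition of two ketenes to a 4-alkylidene beta-lactone (the diketene type).

The unsubstituted ketene has a methylene end, C2, which carries two hydrogens and is double-bonded to the central carbon C5. C5 also bears a doubly bonded oxygen that takes no part in the bond changes. In the substituted ketene, the central carbon C8 carries the doubly bonded oxygen O3 on one side. On the other side stands a carbon bearing a methyl group and an isopropyl group. These two groups lie one atom away from C8, and neither sits on a reacting atom.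

Two bonds form. The methylene carbon C2 of the unsubstituted ketene bonds to the central carbon C8 of the substituted ketene, giving C2-C8. The oxygen O3 of the substituted ketene bonds to the central carbon C5 of the unsubstituted ketene, giving C5-O3. C2-C5 drops to a single bond, and C8-O3 drops to a single bond. The carbon-oxygen double bond at C5 remains as drawn, and so does the double bond from C8 to the carbon with the methyl and isopropyl groups. Every hydrogen stays on the carbon that bears it.

New in the product is a four-membered ring of C2, C5, O3 and C8. C2 is now a ring methylene, C5 a ring carbonyl carbon, O3 a ring oxygen, and C8 a ring carbon with an exocyclic double bond. The drawing fixes the geometry at that double bond, with the isopropyl group on the side of C2 and the methyl group on the side of O3.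

B3LYP-D3(BJ)/def2-SVP, gas phase, for energies, geometries and harmonic frequencies alike; in this class two molecules meet at the saddle point, and both barriers count from the separated molecules. The energy that vibrations keep at absolute zero, the zero-point energy, differs between starting point and saddle point: that difference is added. 21.4 kcal/mol in electronic energy, 23.3 kcal/mol with zero-point energy: a correction of +1.9 kcal/mol. In the 272 reactions counted for this class the median correction is +1.3 kcal/mol, four in five from +0.8 kcal/mol to +1.9 kcal/mol. A margin of 0.6 kcal/mol around the electronic barrier plus 1.3 kcal/mol took in at least four in five of these reactions: keep it for a further reaction. Here: 21.4 kcal/mol plus 1.3 kcal/mol makes 22.7 kcal/mol, against 23.3 kcal/mol computed: 0.6 kcal/mol apart, inside the margin.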